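`CC(=O)[N-:3]/[N+:6](C)=[N:1]/C.C1CC1[CH:2]=[CH2:8]>>CC(=O)[N:3]1[N:6](C)[N:1](C)[CH2:8][C@@H:2]1C1CC1`

`CC(=O)[N-:3]/[N+:6](C)=[N:1]/C.COC[CH:2]=[CH2:8]>>COC[C@@H:2]1[N:3](C(C)=O)[N:6](C)[N:1](C)[CH2:8]1`

Read from left to right, both reactions drawn here are of one class: each is a 1,3-dipolar cycloaddition of an azimine to an alkene.

One group separates the two structures: the substituent on C2 of the alkene, a cyclopropyl ring in the cyclopropyl member and a methoxymethyl chain in the methoxymethyl member. The azimine is the same molecule in both reactions. It is an open chain of three nitrogens: N3 carries an acetyl group and the formal negative charge, the middle atom N6 carries a methyl group and the formal positive charge, and N1, joined to N6 by a double bond, carries the second methyl group. The alkene has a terminal methylene carbon, C8, doubly bonded to C2, which holds one hydrogen and the substituent. In both members two bonds form: N1-C8 and N3-C2. N1-N6 drops to a single bond, C8-C2 drops to a single bond, and no bond breaks as drawn. The substituent stands directly on C2, an atom of the new bond N3-C2; the cyclopropyl member joins it through a ring carbon, the methoxymethyl member through a methylene carbon whose oxygen bears a methyl group. Each product is a saturated five-membered ring of N3, N6, N1, C8 and C2, with both formal charges gone; the acetyl group stands on N3, the methyl groups on N6 and N1, and the substituent on C2, next to the ring methylene C8.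

Electronic energy and the gas phase apply to every barrier here; both levels use one set of geometries, optimised at B3LYP-D3(BJ)/def2-SVP; for either member a barrier is the height above the separated molecules; gaps of 1.0 kcal/mol or less are left uncalled. The members are compared by their exo transition states, and the endo ones are left out. The cyclopropyl member's barrier stands at 5.2 kcal/mol and the methoxymethyl member's at 5.6 kcal/mol at B3LYP-D3(BJ)/def2-SVP, a gap of 0.4 kcal/mol: too close to call. At ωB97M-V/def2-TZVP one finds a barrier of 12.4 kcal/mol for the cyclopropyl member and of 13.5 kcal/mol for the methoxymethyl member: the cyclopropyl member has the lower barrier, by 1.1 kcal/mol. The barriers move by +7.2 kcal/mol for the cyclopropyl member and by +7.9 kcal/mol for the methoxymethyl member between B3LYP-D3(BJ)/def2-SVP and ωB97M-V/def2-TZVP; the gap, the methoxymethyl member's barrier less the cyclopropyl member's, goes from +0.4 kcal/mol to +1.1 kcal/mol: a move of 0.7 kcal/mol. Over 189 counted pairs, made of 162 reactions of this class, a single barrier moves by a median of 7.7 kcal/mol, the gap of a pair by a median of 0.8 kcal/mol, signs left aside; eight of ten gaps stay within 1.4 kcal/mol; the order that is called at B3LYP-D3(BJ)/def2-SVP, in 117 pairs, stands at ωB97M-V/def2-TZVP in 91, is turned round in none and is too close to call in 26; this pair is among those counted. With a further pair of the class in view, the gap at ωB97M-V/def2-TZVP is estimated as the gap at B3LYP-D3(BJ)/def2-SVP, plus or minus 1.4 kcal/mol in eight cases of ten; a barrier by itself moves by 7.7 kcal/mol in the median, at least twice as far as a gap (0.8 kcal/mol); what is counted is what the change of level does to a pair's gap, not the error of either level. With 0.7 kcal/mol, the move of this pair's gap lies within the allowance of 1.4 kcal/mol; the order of the two is too close to call at B3LYP-D3(BJ)/def2-SVP and called at ωB97M-V/def2-TZVP, with the cyclopropyl member the lower.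

How often such an estimate holds was counted on some computed cases of the class; for further cases it may hold less often.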